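The trifluoromethyl member is `CO[c:4]1[cH:6][cH:1]oc(=O)[cH:7]1.C[C:8]#[C:5]C(F)(F)F>>CO[C:4]1=[CH:6][C@H:1]2OC(=O)[C@@H:7]1[C:5](C(F)(F)F)=[C:8]2C`, and the methoxy member is `CO[c:4]1[cH:6][cH:1]oc(=O)[cH:7]1.CO[C:5]#[C:8]C>>CO[C:4]1=[CH:6][C@H:1]2OC(=O)[C@@H:7]1[C:5](OC)=[C:8]2C`.

As drawn, from left to right, either reaction is a Diels-Alder reaction of a 2-pyrone with an alkyne.

What stays the same in the trifluoromethyl member and the methoxy member is the pyrone: a six-membered ring of five carbons and one oxygen, with a carbonyl group next to that oxygen and a methoxy group on C4. Its ring carbons C1 and C7 are the two ends of the diene. C1 is bonded to the ring oxygen, C7 to the carbonyl carbon, and C6 and C4 lie between them. Also common to both reactions is the methyl group on C8, one end of the alkyne. Two bonds form, C7-C5 and C1-C8, and no bond breaks as drawn. Within the pyrone ring, C7-C4 and C6-C1 drop to single bonds and C4-C6 rises to a double bond. C5-C8, a triple bond in the alkyne, is a double bond in the product. The one group that is changed stands on C5, the other end of the alkyne: a trifluoromethyl group in the trifluoromethyl member, a methoxy group in the methoxy member. It therefore sits directly on an atom that gains a bond. In each product, six carbons make up a new ring, and the ring oxygen and carbonyl carbon of the pyrone span that ring as a bridge.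

The two barriers have the same kind of zero: the separated molecules; all barriers here come from one level, B3LYP-D3(BJ)/def2-SVP, in the gas phase; the geometries come from B3LYP-D3(BJ)/def2-SVP for both kinds of energy, the harmonic frequencies from the same level; gaps of 1.0 kcal/mol or less are left uncalled; to get the zero-point-corrected energy, the harmonic vibrations' zero-point energy is added to the electronic energy.

The barriers in electronic energy are 19.7 kcal/mol for the trifluoromethyl member and 22.2 kcal/mol for the methoxy member: the two lie 2.5 kcal/mol apart, and the trifluoromethyl member has the lower barrier.

In the zero-point-corrected energy the calculation gives 20.6 kcal/mol for the trifluoromethyl member and 23.0 kcal/mol for the methoxy member: the two lie 2.4 kcal/mol apart, and the trifluoromethyl member has the lower barrier.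

Between electronic energy and the zero-point-corrected energy the two barriers move by +0.9 kcal/mol (the trifluoromethyl member) and +0.8 kcal/mol (the methoxy member); with its sign, as the methoxy member's barrier less the trifluoromethyl member's, the gap reads +2.5 kcal/mol and then +2.4 kcal/mol: a move of 0.1 kcal/mol.

For the 533 pairs counted in this class, which 315 reactions make up, the same change of the kind of energy moves a barrier by 0.7 kcal/mol in the median and a pair's gap by 0.2 kcal/mol, sizes without sign; eight of ten gaps move by 0.3 kcal/mol or less; 344 of the pairs have a gap that is called in electronic energy: in the zero-point-corrected energy the order is kept in 336 of these, turned round in none and too close to call in 8; this pair is one of those counted.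

If a further pair of this class is in question, the gap in the zero-point-corrected energy is usually found within 0.3 kcal/mol of the gap in electronic energy; the barriers themselves move at least twice as far: 0.7 kcal/mol in the median against 0.2 kcal/mol; how true the harmonic treatment is lies outside these numbers.

This pair's gap moves by 0.1 kcal/mol, within the allowance of 0.3 kcal/mol; the trifluoromethyl member has the lower barrier in electronic energy and in the zero-point-corrected energy alike: the order holds.

How often such an estimate holds was counted on some computed cases of the class; for further cases it may hold less often.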